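Two structures meet here. In `CS/[CH:8]=[CH:3]/[CH:7]=[CH2:9]` a methylthio group sits on C8, which is one end of the four-carbon chain C8, C3, C7, C9. The other end of that chain, C9, is a plain methylene carbon with no group on it. In `N#C[C:4](C#N)=[CH2:1]` two cyano groups sit on C4, and the carbon double-bonded to it, C1, is again a plain methylene. Each molecule thus has one substituted reacting end and one bare reacting end.

In how many ways can the two ends of the chain meet the two carbons of the partner? In two ways, and the paths differ in which end finds which. On the ortho path C9 joins C1 and C8 joins C4, as drawn in `CS/[CH:8]=[CH:3]/[CH:7]=[CH2:9].N#C[C:4](C#N)=[CH2:1]>>CS[C@H:8]1[CH:3]=[CH:7][CH2:9][CH2:1][C:4]1(C#N)C#N`. This gives `CS[C@H:8]1[CH:3]=[CH:7][CH2:9][CH2:1][C:4]1(C#N)C#N`, in which the carbon bearing the methylthio group is bonded directly to the carbon bearing the two cyano groups. On the meta path C9 joins C4 and C8 joins C1, as drawn in `CS/[CH:8]=[CH:3]/[CH:7]=[CH2:9].N#C[C:4](C#N)=[CH2:1]>>CS[C@H:8]1[CH:3]=[CH:7][CH2:9][C:4](C#N)(C#N)[CH2:1]1`. This gives `CS[C@H:8]1[CH:3]=[CH:7][CH2:9][C:4](C#N)(C#N)[CH2:1]1`, in which the methylene C1 stands between those two substituted carbons. Two bonds form on each path and a six-membered ring closes. In both products C7-C3 rises to a double bond, while C9-C7, C3-C8 and C1-C4 drop to single bonds.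

What could one foresee from the structures alone? The forecaster reasoned that the lone pair on sulfur would polarize the chain and that C9 would carry the largest orbital coefficient. The forecaster reasoned that C8 would best carry positive charge. It reasoned that the cyano groups would pull density toward C4 and that the empty orbital would be largest at C1. The forecaster expected that C9 would bond to C1 and that the C8-C4 bond would trail it. The forecaster argued that the meta path would place the developing charges on the wrong atoms. The forecaster judged that this mismatch would be large and that the ortho path would have the lower barrier.

The setting, unless another is named: electronic energy, ωB97M-V/def2-TZVP//B3LYP-D3(BJ)/def2-SVP, the gas phase, with a barrier measured from the separated molecules. For the two barriers, the blind forecast that the ortho path would have the lower barrier holds: the barrier in electronic energy above the separated molecules at ωB97M-V/def2-TZVP//B3LYP-D3(BJ)/def2-SVP in the gas phase on the ortho path, 6.0 kcal/mol, is lower than that on the meta path, 14.6 kcal/mol. The blind forecast of 4.0 kcal/mol for the gap by which the ortho path would lie below the other, both barriers taken in electronic energy above the separated molecules at ωB97M-V/def2-TZVP//B3LYP-D3(BJ)/def2-SVP in the gas phase, came out 4.6 kcal/mol too small.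

What separates the two paths at the saddle points? By the calculation, the barrier in electronic energy above the separated molecules at ωB97M-V/def2-TZVP//B3LYP-D3(BJ)/def2-SVP in the gas phase of the meta path lies 8.6 kcal/mol above that of the ortho path. The ortho path is favoured over the meta path, of the paths computed.

Where do the two paths end? In the calculation, the reaction energy in electronic energy between the separate, relaxed molecules of the two sides at ωB97M-V/def2-TZVP//B3LYP-D3(BJ)/def2-SVP in the gas phase on the ortho path, -46.1 kcal/mol, and that on the meta path, -45.8 kcal/mol, are about the same.

The geometries themselves come from a second method, and with it the barrier in electronic energy above the separated molecules at B3LYP-D3(BJ)/def2-SVP in the gas phase on the ortho path, -2.5 kcal/mol, is lower than that on the meta path, 8.6 kcal/mol.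

What do the two transition states look like? On both paths the reacting atoms form a ring of six atoms. The bond orders are of Wiberg's kind, in the IAO basis, at B3LYP-D3(BJ)/def2-SVP. The transition state is early in both paths.

Which of the two new bonds stands further along on the ortho path? In the calculated geometry of that path, C9-C1 has covered 45% of the way to its product bond order at the ortho transition state, while C8-C4 has covered 9% of the way to its product bond order. C9-C1 is further along than C8-C4 at the ortho transition state.

The same question goes to the meta path. Its calculated geometry has this: C9-C4 has covered 28% of the way to its product bond order at the meta transition state, while C8-C1 has covered 48% of the way to its product bond order. At the meta transition state, C8-C1 is further along than C9-C4.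

How evenly do the two new bonds grow on each path? As computed, the synchronicity at the meta transition state, 0.74, is larger than that at the ortho transition state, 0.34.

How far have the two bonds come on average? Here the mean share of their change in bond order that the two forming bonds have made at the meta transition state, 38%, is larger than that at the ortho transition state, 27%.

Does the mean share of the change in bond order go along with the barrier in this pair?

In this pair the lower barrier in electronic energy above the separated molecules at ωB97M-V/def2-TZVP//B3LYP-D3(BJ)/def2-SVP in the gas phase goes with the smaller mean share of their change in bond order that the two forming bonds have made at the transition state.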